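How high is the barrier that keeps this ring in its chair? The molecule in question is this one: `[O-][S@@+:5](c1ccccc1)[N:6]1[CH2:3][CH2:9][N:2]([c:1]2nccc[cH:8]2)[CH2:7][CH2:4]1`. No bond forms or breaks: this is a piperazine ring passing out of its chair. The moving part reads C3-C9-N2-C7-C4-N6, and every atom of that ring takes part in the motion. The neural network potential OrbMol v2 provided the structures and energies. C3 and C9 link the ring nitrogens on one side, C7 and C4 on the other. N2 bears a pyridine ring through C1, and C8 is a neighbour of C1 within that ring. N6 bears S5, which carries an oxygen and a phenyl ring. In the chair, S5 on N6 is equatorial. From the chair the ring passes to a boat-like form.

The forecaster began from the familiar chair-to-twist path of a cyclohexane-like ring, where the climb comes mainly from torsional strain as several ring bonds pass through eclipsing at a half-chair-like transition state, with the twist form roughly halfway up. It judged N2 to be flattened by sharing its lone pair with the pyridine ring, and N6 to be somewhat flattened too, though less so, since a nitrogen bound to sulfur stays partly pyramidal. Flatter nitrogens, it reasoned, make lower torsional demands around their ring bonds, and carbon-nitrogen bonds have weaker eclipsing terms than carbon-carbon bonds, so it placed the barrier slightly below the carbocyclic value. It did not think the substituents would add much, as S5 could take an isoclinal-like position in the twist while its phenyl and oxygen rotated away from the hydrogens on C3 and C4. The pyridine ring on N2 was taken to stay conjugated, perhaps better in the twist, while C8 kept its contact with the hydrogens on C7 and C9. A small gain in the gas phase was also allowed for the sulfinyl oxygen approaching ring hydrogens.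

Energies are gas-phase electronic energy, counted from the first minimum. The computation yields a climb of 7.0 kcal/mol to the saddle point. One initial conformer underlies the barrier. Counted from the start, the final form is 5.1 kcal/mol higher, which leaves 1.9 kcal/mol for the reverse step. The ring nitrogens follow separate courses along this path. The total of the bond angles around N2 goes from about 350° in the chair to 359° at the top of the barrier and to about 360° in the boat-like form. At the top of the barrier the angle sum at N6 comes to 332°; it is about 330° in the chair and about 335° in the boat-like form. At the top of the barrier the tilt about N2-C1, counted from flat, comes to about 10°. The potential approximates ωB97M-V in def2-TZVPD. The forecast can now be set against the calculation, one energy at a time. On the barrier the forecaster offered 9.5 kcal/mol, which is 2.5 kcal/mol too high. The guess for end minus start, 5.5 kcal/mol, ended up 0.4 kcal/mol too high. Other ways out of this chair, and the other chair, were not computed.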